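Two dienes, `[CH2:4]=[CH:5][C:7](=[CH2:1])CC` and `[CH2:4]=[CH:5][C:7](=[CH2:1])F`, each meet `[CH2:6]=[C:2](Cl)C=O`, an alkene whose carbon C2 carries a chlorine and a formyl group. The one change is the group on C7: ethyl in one member, fluorine in the other. C7 forms no new bond to the partner. It stands next to C5 and next to C1, and C1-C6 is one of the two new bonds. The other new bond, C4-C2, closes a six-membered ring at the opposite end of the diene, and C5-C7 rises to a double bond, while C1-C7, C4-C5 and C2-C6 drop to single bonds.

What should the change do to the barrier? The forecaster reasoned that the two groups on C2 would make C4-C2 lag behind C1-C6. Partial positive character should then gather at C7, the carbon bearing the varied group. The ethyl group should donate electrons to the diene and should ease that deficiency directly. Fluorine should pull electrons away inductively and should weaken the diene as the nucleophilic partner; its lone pairs could give some density back, yet the forecaster judged the withdrawal to outweigh them. The forecaster judged the size of the gap from the place of the group, one atom away from the bond expected to form first. The forecaster concluded that the ethyl member would have the lower barrier.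

What follows is electronic energy at ωB97M-V/def2-TZVP on geometries from B3LYP-D3(BJ)/def2-SVP in the gas phase wherever nothing else is named, with each barrier counted from the separated molecules. The members are compared by their exo transition states, and the endo ones are left out. On the order of the two members, the blind forecast that the ethyl member would have the lower barrier holds: the barrier in electronic energy above the separated molecules at ωB97M-V/def2-TZVP//B3LYP-D3(BJ)/def2-SVP in the gas phase for the fluoro member, 17.3 kcal/mol, is higher than that for the ethyl member, 15.6 kcal/mol. From one member to the other, the barrier in electronic energy above the separated molecules at ωB97M-V/def2-TZVP//B3LYP-D3(BJ)/def2-SVP in the gas phase of the fluoro member lies 1.7 kcal/mol above that of the ethyl member. The blind forecast of 1.8 kcal/mol for the gap by which the ethyl member would lie below the other, both barriers taken in electronic energy above the separated molecules at ωB97M-V/def2-TZVP//B3LYP-D3(BJ)/def2-SVP in the gas phase, came out 0.1 kcal/mol too large, which counts as a hit.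

What do the two transition states look like, bond by bond? The bond orders are of Wiberg's kind, in the IAO basis and the charges are IAO charges, at B3LYP-D3(BJ)/def2-SVP. The group on C7 stands next to C1. The bond to ask about next is C1-C6. C1-C6 at the transition state of the ethyl member, 2.04 Å, is longer than that bond at the transition state of the fluoro member, 2.00 Å.

Then comes the bond at the other end of the diene. C4-C2 at the transition state of the fluoro member, 2.73 Å, is longer than that bond at the transition state of the ethyl member, 2.67 Å.

How do the two new bonds compare within each member? At the transition state of the ethyl member, C1-C6 is further along than C4-C2, and C1-C6 is further along than C4-C2 at the transition state of the fluoro member. Along the path as a whole, the transition state is early in both members.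

What charge sits on the reacting carbons? The atom beside the group comes up for inspection here. The charge on C1 at the transition state of the fluoro member, -0.29 e, is more negative than that at the transition state of the ethyl member, -0.25 e. For the remaining atoms, the two members are about the same in the charge on C4, the charge on C2 and the charge on C6, all at the transition state.

Where does the step end? At the product side, the reaction energy in electronic energy between the separate, relaxed molecules of the two sides at ωB97M-V/def2-TZVP//B3LYP-D3(BJ)/def2-SVP in the gas phase for the ethyl member, -49.5 kcal/mol, and that for the fluoro member, -48.5 kcal/mol, are about the same.

Finally, the barrier in electronic energy above the separated molecules at B3LYP-D3(BJ)/def2-SVP in the gas phase for the fluoro member, 9.5 kcal/mol, is higher than that for the ethyl member, 7.0 kcal/mol.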